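Question: for the fragmentation `C=[C:5]([CH2:2][C:6](=O)CN)[CH2:8]N>>C=[C:5]=[CH2:2].NC[C:6](=O)[CH2:8]N`, how high is the barrier, and what is the reaction energy? The convention in which both are wanted is this: energies are given in electronic energy at B3LYP-D3/TZVP in the gas phase, unless something else is named, and a barrier is counted from the reactant as the data set optimised it on its own. The RGD1 data set reports no path followed from this saddle point at a DFT level; it assigned the saddle point to this reaction with a trained classifier; the energies, at B3LYP-D3/TZVP, are the set's own, and the bond orders and charges are ours, at B3LYP-D3(BJ)/def2-SVP on the set's geometries.

The solution begins with the drawn structures. The reactant `C=[C:5]([CH2:8]N)[CH2:2][C:6](=O)CN` is one open chain. C5 is an alkene carbon that carries a terminal methylene group, the aminomethyl carbon C8 and the methylene C2. C2 is bonded to the carbonyl carbon C6, which bears a second aminomethyl group on its other side. The products are `C=[C:5]=[CH2:2]` and `NC[C:6](=O)[CH2:8]N`. Setting the two sides next to each other gives the bonds that change. C8-C5 breaks and C2-C6 breaks. C8-C6 forms. C2-C5 rises to a double bond. The aminomethyl group on C8 therefore stands on C5 in the reactant and on C6 in the product, and the three carbons that remain make up the cumulated diene. The reacting atoms C5, C2, C6 and C8 close a ring of four atoms at the saddle point.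

The question of the height comes next. The forecaster reasoned that four carbons in such a ring would overlap poorly, and it reasoned that no hydrogen transfer would ease the exchange. It mistakenly thought that neither nitrogen lone pair could reach the reacting centres; in fact one nitrogen is bonded directly to C8 and can donate to it. The forecaster argued that the carbonyl oxygen and the methylene group on C5 would give only slight help. It also expected the cumulated diene to make the products costly, so that the saddle point should stand above them. The calculation gives a barrier in electronic energy at B3LYP-D3/TZVP in the gas phase (above the reactant as the data set optimised it on its own) that comes to 100.1 kcal/mol. On this height: the blind forecast of 76.0 kcal/mol for the barrier in electronic energy at B3LYP-D3/TZVP in the gas phase (above the reactant as the data set optimised it on its own) lies 24.1 kcal/mol under the calculated value.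

The energy of the product side is the second thing asked. The calculation gives a reaction energy in electronic energy at B3LYP-D3/TZVP in the gas phase (between the molecules of the two sides, each as the data set optimised it on its own) that comes to 33.2 kcal/mol. For the back reaction it gives a 66.9 kcal/mol reverse barrier in electronic energy at B3LYP-D3/TZVP in the gas phase (above the separate products, each as the data set optimised it on its own).

What remains is where C8 stands in the four-membered ring. The forecaster pictured C8 roughly between C5 and C6. It expected the breaking bond to be the shorter of the two bonds to C8, because it thought the carbonyl carbon would still be partly trigonal and the cumulated diene would be only beginning to form. The saddle point shows C8-C6 at 1.90 Å and C2-C6 at 1.67 Å and C8-C5 at 2.43 Å at the transition state. On the new bond: the forecast of 2.25 Å for C8-C6 is 0.35 Å longer than the calculated value. On the bond that breaks at C8: the forecast of 2.05 Å for C8-C5 is 0.38 Å shorter than the calculated value.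

The lengths are followed by the bond orders, for which one note is needed: charges are IAO charges and bond orders are Wiberg bond orders in the IAO basis, at B3LYP-D3(BJ)/def2-SVP on the data set's geometries. The saddle point has C8-C5 with a bond order of 0.19 at the transition state and C8-C6 with a bond order of 0.56. The other two ring bonds appear as C2-C6 with a bond order of 0.71 and C2-C5 with a bond order of 1.22. On how far each single bond has changed: C8-C5 has made 80% of its change in bond order, C8-C6 has made 58% of its change in bond order, and C2-C6 has made 27% of its change in bond order. On the bond from C2 to the carbonyl carbon: at the transition state, C2-C6 is less advanced than C8-C5, and at the transition state, C8-C6 is further along than C2-C6. Over the whole ring, the three forming and breaking bonds have made 55% of their change in bond order on average at the transition state, and the transition state is central. The evenness of the change is expressed by a synchronicity of 0.74 at the transition state.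

In short: a barrier of 100.1 kcal/mol in electronic energy at B3LYP-D3/TZVP in the gas phase (above the reactant as the data set optimised it on its own); a reaction energy of 33.2 kcal/mol in electronic energy at B3LYP-D3/TZVP in the gas phase (between the molecules of the two sides, each as the data set optimised it on its own).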